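Study notes, one step, as drawn: `CCOC(=O)[C:5]1=[CH:9][CH:4]=[CH:6][C:2](C)(C)[S:8]1>>CCOC(=O)[C:5](/[CH:9]=[CH:4]\[CH:6]=[C:2](C)C)=[S:8]`.

The forecaster thought that the ring would unfold into an open chain and that sulfur would end as a thiocarbonyl. The step drawn here, read from left to right, is a six-electron ring opening of a 2H-thiopyran, in which the bond from sulfur to the saturated ring carbon breaks, to an open-chain thiocarbonyl compound with a cis middle double bond.

Reading the drawing for myself: the ring has six atoms, in the order S8, C5, C9, C4, C6, C2. C5 sits next to sulfur and carries the ester group. C2 sits on the other side of sulfur and carries two methyl groups. One bond breaks, S8-C2. C9-C5 and C6-C4 drop to single bonds, while S8-C5, C4-C9 and C2-C6 rise to double bonds. The ring holds two carbon-carbon double bonds; the open chain holds two as well, plus the new double bond from C5 to sulfur.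

The forecaster reasoned that the two methyl groups on C2 would steady the new alkene end and ease the opening. It reasoned that the ester on C5 would delocalise the new carbon-sulfur double bond and steady the transition state. The forecaster weighed this against a soft carbon-sulfur bond and a poor partner for a double bond. The ring was expected to be the favoured form, and the opening was expected to run uphill. From that balance the forecaster inferred a figure for the barrier. The forecaster pictured a transition state with the new pi bonds partly built and S8-C2 stretched to match. The uphill run should pull the saddle toward the product, but the forecaster judged that the synchronous character of the opening would keep it central.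

Now the optimised structures. The path has a single stage. The saddle point has a single imaginary frequency of 243i cm-1. The bond that breaks is S8-C2, with an S8-C2 distance of 1.86 Å at the reactant end of the path and an S8-C2 distance of 2.69 Å at the transition state. The forecast of 2.45 Å for S8-C2 came out 0.24 Å too short.

Next, the electrons at that geometry. For the conventions, the charges are IAO charges and the bond orders are of Wiberg's kind, in the IAO basis, at B3LYP-D3(BJ)/def2-SVP. The sulfur end of the breaking bond carries 0.17 e on S8 at the reactant end of the path, then -0.06 e on S8 at the transition state. The carbon end carries -0.01 e on C2 at the reactant end of the path, then 0.13 e on C2 at the transition state.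

Now the bonds themselves. The breaking bond shows a bond order of 0.26 for S8-C2. Around the ring the saddle point has a bond order of 1.50 for S8-C5, a bond order of 1.47 for C2-C6 and a bond order of 1.46 for C4-C9. The remaining pair shows a bond order of 1.35 for C6-C4 and a bond order of 1.33 for C9-C5. S8-C2 stands at 77% of its change in bond order. The blind forecast that the transition state would be central does not hold: this is a late transition state.

On to the energies. Energies are given in free energy (low modes after Grimme, 1 M) at ωB97M-V/def2-TZVP//B3LYP-D3(BJ)/def2-SVP in the gas phase and a barrier is counted from the minimum at the reactant end of the path, unless something else is named. For the step as a whole the calculation has a reaction energy of 25.4 kcal/mol between the minima at the two ends of the path, in free energy (low modes after Grimme, 1 M) at ωB97M-V/def2-TZVP//B3LYP-D3(BJ)/def2-SVP in the gas phase. As for the medium, at B3LYP-D3(BJ)/def2-SVP, in electronic energy, the SMD (solvation model based on density) continuum model of acetonitrile in place of the gas phase moves the barrier, counted from the reactant at its lowest located minimum, by 0.7 kcal/mol: the two values count as about the same. Also, at B3LYP-D3(BJ)/def2-SVP, in electronic energy, the SMD (solvation model based on density) continuum model of toluene in place of the gas phase moves the barrier, counted from the reactant at its lowest located minimum, by 0.4 kcal/mol: the two values count as about the same.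

Finally the climb itself: with the saddle point and the minima on both sides kept as optimised at B3LYP-D3(BJ)/def2-SVP, the barrier in free energy (low modes after Grimme, 1 M) above the minimum at the reactant end of the path in the gas phase comes to 24.7 kcal/mol at B3LYP-D3(BJ)/def2-SVP, 24.6 kcal/mol at B3LYP-D3(BJ)/6-31G(d), 30.2 kcal/mol at M06-2X/6-311+G(d,p), 31.2 kcal/mol at ωB97X-D/def2-TZVP and 32.6 kcal/mol at ωB97M-V/def2-TZVP. The blind forecast of 27.0 kcal/mol for the barrier in free energy (low modes after Grimme, 1 M) above the minimum at the reactant end of the path at ωB97M-V/def2-TZVP//B3LYP-D3(BJ)/def2-SVP in the gas phase came out 5.6 kcal/mol too low.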